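A: The forecaster had the drawn step in front of it, along with the bonds that change, the level and the medium, and it saw no number of the calculation. The step is `Fc1c(F)c(F)c([C:9]2=[CH:3][C@H:7]([SiH3:2])[CH:5]=[CH:8]2)c(F)c1F>>Fc1c(F)c(F)c([C:9]2=[CH:8][C@@H:5]([SiH3:2])[CH:7]=[CH:3]2)c(F)c1F`.

B: What can be read off the drawing?

A: A five-membered ring of C9, C3, C7, C5 and C8, with the pentafluorophenyl group on C9 and the silyl group on C7. On the left, C9-C3 and C5-C8 are the double bonds. On the right, the silyl group sits on C5, and the double bonds are C7-C3 and C8-C9.

B: Which bonds change?

A: Si2-C7 breaks and Si2-C5 forms. C7-C3 and C8-C9 rise to double bonds, and C5-C8 and C9-C3 drop to single bonds. The step drawn here, read from left to right, is a [1,5]-sigmatropic shift of a silyl group around a cyclopentadiene ring.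

B: What did the forecaster make of the silyl group?

A: The forecaster judged it a very good migrating group. It reasoned that the long, polarizable bond to carbon and the low-lying empty orbitals on silicon would let the group hold on to both ring carbons at once.

B: And the aryl group on C9?

A: The forecaster reasoned that C9 was not an end of the shift and that it was conjugated with the ring. It expected the electron-withdrawing aryl group to stabilize partial negative charge on the ring carbons and to nudge the barrier slightly downward. From all this the forecaster guessed one figure for the barrier.

B: What about the transition state?

A: The forecaster reasoned that C7 and C5 were symmetry-related positions. It concluded that reactant and product were the same compound and that the step would be strictly thermoneutral. It inferred that the transition state would lie exactly halfway and that the two partial silicon-carbon bonds would be equal in length. The forecaster pictured silicon bridging C7 and C5 there, with each partial bond stretched beyond a normal single bond. It guessed one length for both bonds and a central position.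

B: How high is the climb in the calculation?

A: The level is B3LYP-D3(BJ)/def2-TZVP//B3LYP-D3(BJ)/def2-SVP in the gas phase and the energies are given in electronic energy, unless something else is named; a barrier is counted from the reactant at its lowest located minimum. The calculation gives a 13.9 kcal/mol barrier in electronic energy above the reactant at its lowest located minimum at B3LYP-D3(BJ)/def2-TZVP//B3LYP-D3(BJ)/def2-SVP in the gas phase. The blind forecast of 14.0 kcal/mol for the barrier in electronic energy above the reactant at its lowest located minimum at B3LYP-D3(BJ)/def2-TZVP//B3LYP-D3(BJ)/def2-SVP in the gas phase came out 0.1 kcal/mol too high, which counts as a hit.

B: And the energy of the step as a whole?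

A: The step comes with a reaction energy of 0.0 kcal/mol in electronic energy between the separate, relaxed molecules of the two sides at B3LYP-D3(BJ)/def2-TZVP//B3LYP-D3(BJ)/def2-SVP in the gas phase.

B: How many stages does the path run through?

A: The path runs in one stage.

B: Now the bond that breaks.

A: The optimised structures give an Si2-C7 distance of 1.92 Å at the reactant end of the path and an Si2-C7 distance of 2.16 Å at the transition state. The forecast of 2.25 Å for Si2-C7 came out 0.09 Å too long, which counts as a hit.

B: And the bond that forms?

A: For this bond the calculation has an Si2-C5 distance of 1.92 Å at the product end of the path and an Si2-C5 distance of 2.16 Å at the transition state. The forecast of 2.25 Å for Si2-C5 came out 0.09 Å too long, which counts as a hit.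

B: How far have the bonds come at that point?

A: Charges are IAO charges and bond orders are Wiberg bond orders in the IAO basis, at B3LYP-D3(BJ)/def2-SVP. The two bonds to silicon show Si2-C7 with a bond order of 0.42 at the transition state and Si2-C5 with a bond order of 0.42. Next to the silicon, the ring has C7-C3 with a bond order of 1.36 and C5-C8 with a bond order of 1.36. At C9 it has C8-C9 with a bond order of 1.39 and C9-C3 with a bond order of 1.38. Si2-C5 stands at 50% of its change in bond order, and Si2-C7 stands at 50% of its change in bond order. The structure shows a synchronicity of 1.00 at the transition state. The blind forecast that the transition state would be central holds: the transition state is central.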